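The bond to be made in `C/[CH:7]=[CH:3]/[C:4](N)=[O:2]>>C[C@H:7]1[O:2][C:4](N)=[CH:3]1` is C7-O2, and the bonds that change their order are C3-C7, C4-C3 and C4-O2. Sorted by what happens to the bonds, this step stands with steps that start from one molecule, from a public data set, recomputed alike, in which likewise a carbon-oxygen bond forms, a carbon-carbon single bond becomes a double bond, a carbon-carbon double bond becomes a single bond and a carbon-oxygen double bond becomes a single bond. Of a structure only the changing bonds, and which of them have an atom in common, decide on membership; 9 non-hydrogen atoms is the largest member's size. The reactant is an open-chain amide with four carbons in its chain. C7 carries a methyl group and one hydrogen and stands at one end of the double bond to C3, drawn trans. C3 carries one hydrogen and is joined by a single bond to C4, the carbonyl carbon. C4 carries an unsubstituted amino group beside its double bond to O2. The oxygen O2 and the alkene carbon C7 are the two atoms that become bonded, and they lie at the two ends of the chain O2, C4, C3, C7. C3-C7 drops to a single bond, C4-C3 rises to a double bond, and C4-O2 drops to a single bond. The product is an oxete, a four-membered ring closed by the new bond from O2 to C7. In it C7 is a stereocentre bearing the methyl group, one hydrogen, O2 and C3, O2 is a ring oxygen between two carbons, and C4 is an alkene carbon bearing the amino group and O2. Counted from the minimum at the reactant end of the path: electronic energies, gas phase, geometries from B3LYP-D3(BJ)/def2-SVP throughout. This step's barrier is 57.6 kcal/mol at B3LYP/def2-SVP and 57.7 kcal/mol at B3LYP-D3(BJ)/def2-SVP: it moves by +0.1 kcal/mol. That move has a median of +0.3 kcal/mol in its class (123 steps computed alike) and runs from -0.2 kcal/mol to +0.7 kcal/mol in eight of ten: this step lies inside that span. A small median move, +0.3 kcal/mol: the allowance is what to mind; for a next step computed alike expect the barrier at B3LYP-D3(BJ)/def2-SVP within 0.5 kcal/mol of its barrier at B3LYP/def2-SVP plus the class's median: of the steps counted, eight of ten or more bear that out. With nothing added this step's barriers at B3LYP/def2-SVP and at B3LYP-D3(BJ)/def2-SVP lie 0.1 kcal/mol apart; once the median is added the distance is 0.2 kcal/mol (the sum: 57.9 kcal/mol): within the allowance; here the barrier at B3LYP/def2-SVP taken as it is lies nearer than the sum. This step is itself among the 123 steps counted.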